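Student: What happens to the bonds when this three-membered ring gives up its two nitrogen atoms, and how high is the barrier?

Tutor: Two bonds have to break in `C[O:3][C@@:8]1(CC(F)(F)F)[N:7]=[N:6]1>>C[O:3][C:8]CC(F)(F)F.[N:7]#[N:6]`: C8-N7 and C8-N6. The drawing shows nothing new forming between atoms that were apart. The step drawn here, read from left to right, is a loss of dinitrogen from a diazirine to a carbene.

Let us read the left-hand structure with care. C8, N7 and N6 make up a three-membered ring, and N7 and N6 are joined by a double bond. Outside the ring, C8 carries two groups: a methoxy group, attached through O3, and a two-carbon chain that ends in a trifluoromethyl group, attached through its methylene carbon. That gives C8 four neighbours, two of them the ring nitrogens.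

Now the right-hand side. C8 is bonded to O3 and the methylene carbon alone, and it is the carbene centre of the product. O3 stays on C8 on both sides of the arrow. N7 and N6 leave as dinitrogen, and the double bond drawn between them becomes a triple bond.

The drawings tell us which atoms part company. They leave open how high the path climbs and where its top lies, and those answers need numbers from the calculation. Two conventions go with them. Throughout, energies are given in electronic energy at B3LYP-D3(BJ)/def2-SVP in the gas phase, unless something else is named, and a barrier is counted from the minimum at the reactant end of the path. Likewise, by bond order is meant the Wiberg bond order in the IAO basis.

Take the two ring bonds at C8, C8-N7 and C8-N6, at this point of the path: 25% into the stretch of the path in which the bonds change, the electronic energy at B3LYP-D3(BJ)/def2-SVP in the gas phase stands at 27.0 kcal/mol above the minimum at the reactant end of the path; C8-N7 is 1.97 Å long (bond order 0.56), C8-N6 is 1.68 Å long (0.73).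

Where does the transition state lie? The transition state comes at 29% of the stretch of the path in which the bonds change.

How high does it stand? The calculation gives a barrier in electronic energy above the minimum at the reactant end of the path at B3LYP-D3(BJ)/def2-SVP in the gas phase that comes to 27.2 kcal/mol. Beside that stands a barrier in electronic energy above the minimum at the reactant end of the path at ωB97M-V/def2-TZVP//B3LYP-D3(BJ)/def2-SVP in the gas phase that comes to 28.8 kcal/mol.

How far have C8-N7 and C8-N6 changed at that saddle point? The two breaking bonds have made 37% of their change in bond order at the transition state, on average: by that measure (under 40% early, over 60% late) it is early; where it lies on the way, in per cent of the stretch, is another measure. The path runs in one stage.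

Now return to C8-N7 and C8-N6 on the other side of the saddle point: 99% into the stretch of the path in which the bonds change, the electronic energy at B3LYP-D3(BJ)/def2-SVP in the gas phase stands at 7.7 kcal/mol above the minimum at the reactant end of the path; C8-N7 is 2.77 Å long (bond order 0.04), C8-N6 is 2.56 Å long (0.06). The point at 99% of that stretch is not the path's end: its energy stands 4.6 kcal/mol above the minimum at the product end of the path. The step as drawn carries a 3.1 kcal/mol reaction energy in electronic energy between the minima at the two ends of the path at B3LYP-D3(BJ)/def2-SVP in the gas phase. With the geometries unchanged, a better level, ωB97M-V/def2-TZVP, gives this step a reaction energy of -2.4 kcal/mol. In electronic energy the path therefore ends below its start, not above.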